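`C[C:4]([CH:2]=[CH2:5])=[CH2:8].O=C[C:7](Br)=[CH2:6]>>C[C:4]1=[CH:2][CH2:5][CH2:6][C@@:7](Br)(C=O)[CH2:8]1`

`CC(=O)O[C:4]([CH:2]=[CH2:5])=[CH2:8].O=C[C:7](Br)=[CH2:6]>>CC(=O)O[C:4]1=[CH:2][CH2:5][CH2:6][C@:7](Br)(C=O)[CH2:8]1`

Read from left to right, both reactions drawn here are of one class: each is a Diels-Alder reaction.

The single change between the two structures sits on C4: the methyl member has a methyl group there, and the acetoxy member has an acetoxy group, attached through its ester oxygen. The rest of the two drawings is the same, except that the products are drawn with opposite handedness at C7; that hand is arbitrary, since each reaction gives both mirror images of its product. Each diene is a four-carbon chain with its double bonds at C4-C8 and C5-C2: isoprene in the methyl member, its acetoxy analogue in the acetoxy member. The partner in both is bromoacrolein, an aldehyde whose C7 carries the bromine and the formyl group, with C6 as the methylene end of the double bond C6-C7. In both reactions C5 joins C6 and C8 joins C7, and C5-C6 and C8-C7 are the two new bonds. C5-C2, C4-C8 and C6-C7 each drop to a single bond, and C2-C4 rises to a double bond. C4 itself takes up no new bond, but it is bonded directly to C8, and the changed group therefore stands next to a carbon that does. Each product is a ring of six carbons with its double bond at C2-C4, the methyl or acetoxy group on C4, and the bromine and the formyl group both on C7.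

Two barriers that lie 1.0 kcal/mol or less apart count as too close to call; the barriers are told at B3LYP-D3(BJ)/def2-SVP, in the gas phase, all of them; a barrier means, for both members, the height above the separated molecules; the geometries come from B3LYP-D3(BJ)/def2-SVP for both kinds of energy, the harmonic frequencies from the same level; for the free energies every molecule counts as an ideal gas at 1 atm and 298.15 K; the free energy, unlike the electronic energy, counts that two separate molecules give up free motion to reach one saddle point.

In electronic energy the barrier is 6.9 kcal/mol for the methyl member and 6.4 kcal/mol for the acetoxy member; the gap, 0.5 kcal/mol, is too close to call.

The barriers in free energy are 21.4 kcal/mol for the methyl member and 22.5 kcal/mol for the acetoxy member; the gap is 1.1 kcal/mol, and the lower barrier is the methyl member's.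

Between electronic energy and free energy the two barriers move by +14.5 kcal/mol (the methyl member) and +16.1 kcal/mol (the acetoxy member); with its sign, as the acetoxy member's barrier less the methyl member's, the gap reads -0.5 kcal/mol and then +1.1 kcal/mol: a move of 1.6 kcal/mol.

Among 3,505 counted pairs that 3,749 reactions of the class form, by size, the median move is 15.0 kcal/mol for a barrier and 0.3 kcal/mol for a gap, and eight gaps of ten move by 0.7 kcal/mol or less; among the 2,051 pairs with a called gap in electronic energy the order is the same in free energy for 1,832, the other way round for 1 and too close to call for 218; the count holds this pair too.

With a further pair of the class in view, the gap in free energy is usually found within 0.7 kcal/mol of the gap in electronic energy; a barrier by itself moves by 15.0 kcal/mol in the median, at least twice as far as a gap (0.3 kcal/mol); these numbers leave aside how near the harmonic treatment comes to the truth.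

Here the gap moves by 1.6 kcal/mol and so lies beyond the 0.7 kcal/mol that eight of ten keep; the order of the two is too close to call in electronic energy and called in free energy, with the methyl member the lower.

How often such an estimate holds was counted on some computed cases of the class; for further cases it may hold less often.

On the same geometries the more reliable ωB97M-V/def2-TZVP gives electronic barriers of 15.1 kcal/mol for the methyl member and 14.3 kcal/mol for the acetoxy member.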